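`C[Si](C)(C)[CH:3]=[N+:7]=[N-:6].c1coc([C:8]#[CH:2])n1`

One change, nothing else: the group on C3 of the diazo partner. It is trimethylsilyl in `C[Si](C)(C)C=[N+]=[N-]` and tert-butoxycarbonyl in `CC(C)(C)OC(=O)C=[N+]=[N-]`, and both meet the same alkyne carrying the oxazole ring, `C#Cc1ncco1`. Drawn with labels for the trimethylsilyl member, the reaction is `C[Si](C)(C)[CH:3]=[N+:7]=[N-:6].c1coc([C:8]#[CH:2])n1>>C[Si](C)(C)[C@@H:3]1[N:7]=[N:6][CH:2]=[C:8]1c1ncco1`. The tert-butoxycarbonyl member carries the same labels on the same atoms. Reading the drawing: C3, N7, N6, C2 and C8 end up in a ring of five atoms. Two bonds form, C3-C8 and N6-C2. C3-N7 drops to a single bond, and C8-C2 goes from triple to double. So the changed group sits directly on an atom that gains a bond, while N6, the other atom of the diazo unit that gains one, lies two bonds away from C3.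

Open questions for later me: how high is the barrier with each group? What happens at the new bond on C3, and what at the new bond on N6? Which charges differ at the transition state? Where does each member end up?

The setting, unless another is named: electronic energy, ωB97M-V/def2-TZVP//B3LYP-D3(BJ)/def2-SVP, the gas phase, with a barrier measured from the separated molecules. In the calculation, from the trimethylsilyl member to the tert-butoxycarbonyl member the barrier in electronic energy above the separated molecules at ωB97M-V/def2-TZVP//B3LYP-D3(BJ)/def2-SVP in the gas phase goes up by 2.9 kcal/mol, from 13.2 kcal/mol to 16.1 kcal/mol.

Now the transition states. In each member the reacting atoms form a ring of five atoms. Charges are IAO charges and bond orders are Wiberg bond orders in the IAO basis, at B3LYP-D3(BJ)/def2-SVP. The transition state is early in both members.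

The changed group sits on C3, so start with C3-C8: how long is it in each member? In the optimised structures, the two members are about the same in the C3-C8 distance, the charge on C8 and the charge on C2, all at the transition state. The other new bond is N6-C2, at the end of the diazo unit. How long is that one? Set side by side, N6-C2 at the transition state of the tert-butoxycarbonyl member, 2.17 Å, is shorter than that bond at the transition state of the trimethylsilyl member, 2.21 Å.

Where does the step end for each group? For the ring products, the reaction energy in electronic energy between the separate, relaxed molecules of the two sides at ωB97M-V/def2-TZVP//B3LYP-D3(BJ)/def2-SVP in the gas phase for the tert-butoxycarbonyl member, -53.2 kcal/mol, is higher than that for the trimethylsilyl member, -62.7 kcal/mol. As a second reading of the barriers, the barrier in electronic energy above the separated molecules at B3LYP-D3(BJ)/def2-SVP in the gas phase for the trimethylsilyl member, 9.1 kcal/mol, is lower than that for the tert-butoxycarbonyl member, 11.8 kcal/mol.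

Back to C3, the atom carrying the changed group: what charge sits there? Computed for the pair, the charge on C3 at the transition state of the tert-butoxycarbonyl member, -0.17 e, is more positive than that at the transition state of the trimethylsilyl member, -0.41 e. The same question for N6, the atom closing the ring onto C2. Here the charge on N6 at the transition state of the trimethylsilyl member, -0.11 e, is more negative than that at the transition state of the tert-butoxycarbonyl member, -0.05 e.

Does the charge on N6 at the transition state go along with the barrier here?

In this pair the lower barrier in electronic energy above the separated molecules at ωB97M-V/def2-TZVP//B3LYP-D3(BJ)/def2-SVP in the gas phase goes with the more negative charge on N6 at the transition state.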